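`C[C:8]1=[CH:2][CH:6]=[CH:9][C@:4]1(C)[CH:5]=O`

Start with what sits where. The ring is a cyclopentadiene with one carbon that bears no hydrogen and no double bond, C4, and that carbon carries two groups: a methyl group and a formyl group, whose carbon is C5. On one side of C4 stands C8, which bears a second methyl group and is double-bonded to C2. On the other side stands C9, a ring carbon with one hydrogen, double-bonded to C6. C2 and C6 each carry one hydrogen and are joined by the single bond between the two ring double bonds.

The reaction as drawn: `C[C:8]1=[CH:2][CH:6]=[CH:9][C@:4]1(C)[CH:5]=O>>C[C:8]1=[C:4](C)[C@@H:9]([CH:5]=O)[CH:6]=[CH:2]1`.

On the left the formyl group sits on C4; on the right it sits on C9, the neighbouring ring carbon, and C4 keeps only its methyl group. So the step carries the formyl group one ring position along, and no hydrogen changes place: C9 has its one hydrogen on both sides of the arrow. The ring is five-membered on both sides, built from the same carbons. The stereocentre stands at C4 on the left and at C9 on the right. C5 trades one ring partner for another: C5-C9 forms and C5-C4 breaks. The ring double bonds shift with it. C4 has given up a group, and C4-C8 rises to a double bond, which places the two methyl-bearing carbons side by side in the product. C9 has taken a group on, and C9-C6 drops to a single bond. The carbon-oxygen double bond of the formyl group is the same on both sides, and neither structure carries a formal charge.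

What does it cost to carry C5 from C4 across to C9?

Each number in a solvent rests on single points at the gas-phase geometries, in electronic energy at B3LYP-D3(BJ)/def2-SVP, and is set against the gas phase; the barrier is counted from the minimum at the reactant end of the path; up to 0.5 kcal/mol counts as about the same.

For this step the calculation finds a barrier of 14.6 kcal/mol in the gas phase.

In acetonitrile the conductor-like model raises the barrier by 0.2 kcal/mol and SMD leaves it unchanged to the tenth of a kcal/mol: both count as about the same as in the gas phase.

In toluene the conductor-like model raises the barrier by 0.1 kcal/mol and SMD lowers it by 0.2 kcal/mol: both count as about the same as in the gas phase.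

In the conductor-like model the barrier comes out about the same in acetonitrile and in toluene: 0.1 kcal/mol apart.

Charges are IAO charges.

The labelled atoms as drawn are the ring carbons C2, C4, C6, C8 and C9 and the formyl carbon C5; at them C5-C9 forms, C5-C4 breaks, C4-C8 and C6-C2 rise to double bonds, and C9-C6 and C2-C8 drop to single bonds.

The labelled atoms bear about as much charge, whatever its sign, at the transition state as at the reactant end of the path.

Of every 100 steps computed alike whose labelled atoms bear about as much charge, signs aside, at the transition state, acetonitrile in the conductor-like model lowers the barrier in 46, leaves it about the same in 36 and raises it in 18: this step is one of the 36 with about the same barrier; in SMD acetonitrile leaves this step's barrier about the same.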